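What can be read off the drawings before any number is asked for? In `C[C:9](=O)[CH:6](N)[C:8](N)=[O:4]` the carbon C6 bears an amino group, a hydrogen, the acetyl carbon C9 and the amide carbon C8. In `C[C:9](=O)[CH:6](O)[C:8](N)=[O:4]` everything is the same except that a hydroxy group stands on C6 in place of the amino group. The acetyl group moves from carbon to oxygen, as `C[C:9](=O)[CH:6](N)[C:8](N)=[O:4]>>C[C:9](=O)[O:4]/[C:8](N)=[CH:6]/N` shows. C6-C9 breaks and C9-O4 forms. C6-C8 rises to a double bond and C8-O4 drops to a single bond. The four reacting atoms close a ring of four atoms at the transition state. The varied group therefore sits directly on an atom that gives up a bond.

What would one guess from that alone? The forecaster pictured C6 as taking on negative charge while the acetyl carbon departs. It reasoned that the electronegative hydroxy group would steady such a charge by pulling density through the single bonds. The forecaster thought the amino group would push its lone pair toward a carbon already gathering charge, and that this should cost energy at the transition state. It therefore expected the hydroxy member to have the easier passage, by a moderate gap.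

To test this one must know how the energies are counted: the level is ωB97M-V/def2-TZVP//B3LYP-D3(BJ)/def2-SVP in the gas phase and the energies are given in electronic energy, unless something else is named; a barrier is counted from the minimum at the reactant end of the path. On the direction of the effect, the blind forecast that the hydroxy member would have the lower barrier does not hold: the barrier in electronic energy above the minimum at the reactant end of the path at ωB97M-V/def2-TZVP//B3LYP-D3(BJ)/def2-SVP in the gas phase for the hydroxy member, 60.8 kcal/mol, is higher than that for the amino member, 56.5 kcal/mol. For the step from one member to the other, the calculation gives that the barrier in electronic energy above the minimum at the reactant end of the path at ωB97M-V/def2-TZVP//B3LYP-D3(BJ)/def2-SVP in the gas phase of the hydroxy member lies 4.3 kcal/mol above that of the amino member. On the size, the blind forecast of 3.0 kcal/mol for the gap by which the hydroxy member would lie below the other, both barriers taken in electronic energy above the minimum at the reactant end of the path at ωB97M-V/def2-TZVP//B3LYP-D3(BJ)/def2-SVP in the gas phase, came out 7.3 kcal/mol too large.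

What sits on C6 at the saddle point? A convention is needed here too: by bond order is meant the Wiberg bond order in the IAO basis, by charge the IAO charge, at B3LYP-D3(BJ)/def2-SVP. The calculation finds that the charge on C6 at the transition state of the amino member, -0.23 e, is more negative than that at the transition state of the hydroxy member, -0.15 e. And the remaining reacting atoms? There the two members are about the same in the mean share of their change in bond order that the two forming and breaking bonds have made, the charge on C9, the charge on O4 and the synchronicity, all at the transition state. As for the place along the path, the transition state is central in both members. Where does each step end? According to the calculation, the reaction energy in electronic energy between the minima at the two ends of the path at ωB97M-V/def2-TZVP//B3LYP-D3(BJ)/def2-SVP in the gas phase for the amino member, 20.1 kcal/mol, is lower than that for the hydroxy member, 24.4 kcal/mol. How do the climbs look at the level of the geometries? The calculation gives a barrier of 55.7 kcal/mol in electronic energy above the minimum at the reactant end of the path at B3LYP-D3(BJ)/def2-SVP in the gas phase for the amino member. Beside it stands a barrier of 60.4 kcal/mol in electronic energy above the minimum at the reactant end of the path at B3LYP-D3(BJ)/def2-SVP in the gas phase for the hydroxy member.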